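`O=Cc1c(O)c(O)[c:10]([CH3:9])[c:4](-[c:6]2[cH:1]ccc[c:2]2[O:7][C:5](F)(F)F)[c:8]1[CH2:11]OCc1ccccc1`

Start with the rings, given that you asked how this one moves: a fully substituted benzene ring holds C4, the single bond C4-C6 joins it to a second benzene ring, and a further phenyl ring sits at the far end of a benzyl ether. Here is the drawing: `O=Cc1c(O)c(O)[c:10]([CH3:9])[c:4](-[c:6]2[cH:1]ccc[c:2]2[O:7][C:5](F)(F)F)[c:8]1[CH2:11]OCc1ccccc1`. Both geometries and energies stem from OrbMol v2, which is a neural network potential. Walk around the ring holding C4 and you meet an aldehyde, then a pair of neighbouring hydroxy groups, then C10, C4 and C8 in a row. On the other ring, C6 sits between C1 and C2, and O7 links C2 to C5, the carbon of a trifluoromethoxy group. What happens here is a biaryl-type turn through the plane. Now look at the atoms flanking the bond that turns. Of the four atoms beside the axis, C10 bears a methyl group, C8 bears a methylene carbon, C2 bears an ether oxygen and C1 bears a hydrogen.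

The drawing leaves several things open. Which atoms meet as the rings go through the plane? Does anything besides the rings move? How far does the twist travel, and what does the passage cost? Do the start and the end sit level? In the flat form C10 lines up with C1, and C8 with C2. A second flat form, C10 beside C2, was left out. The group joined through C2-O7 turns as well.

Follow the shape through its three points. The twist of one ring against the other moves from about 65° through 15° at the top of the barrier to about 70°. At the top of the barrier the torsion C10-C4-C6-C2 comes to -172°. Find the named atoms before reading the contacts: H9 sits on the methyl carbon, H1 on C1, and H11 on the methylene carbon, which also carries the benzyl ether oxygen. Where C10 passes C1, H9···H1 closes to 2.05 Å at the top of the barrier. On the edge where C8 faces C2, the closest contact at the top of the barrier is H11···O7 at 2.11 Å. What happens to the joining bond and to the angle at C6? C4-C6 is 1.51 Å at the top of the barrier, against 1.49 Å in the starting form and 1.49 Å in the final form. In the starting form the angle C4-C6-C1 is 121°, at the top of the barrier 117°, in the final form 120°.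

Now the energies. Gas-phase electronic energy is meant, counted from the starting minimum. The turn runs over a saddle point 30.9 kcal/mol above the start. The path began from one starting conformer. The end lies at 0.4 kcal/mol against the start, which counts as level. The potential imitates ωB97M-V with def2-TZVPD.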